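The step reads `O=c1[nH]c2ccccc2cc1[C@H]1C[C:1](=[O:7])c2ccccc2N1.[IrH+:5]<-1<-2<-3<-4<-5(<-[c]6([c]1([c]4([c-]2(C)[c]36C)C)C)C)[O:3]CC[NH:6]5C>>O=c1[nH]c2ccccc2cc1[C@H]1C[C@@H:1]([OH:7])c2ccccc2N1.[Ir+:5]<-1<-2<-3<-45(<-[c]6(C)[c-]1([c]2([c]3([c]46C)C)C)C)[N:6](CC[O:3]5)C`. At the far end of the drawing lies a quinolinone, a pyridone ring fused to benzene. Its ring carbon next to the carbonyl bears the stereocentre of a dihydroquinolinone, and that second ring holds the ketone, with C1 doubly bonded to O7 and attached to a benzene carbon and a methylene. The other partner centres on Ir5, which bears the hydride H5. Its chelate runs from O3 through an ethane bridge to N6, which carries a methyl group and H6. At the start Ir5 bears pentamethylcyclopentadienyl and an amino alkoxide. The charges drawn on the metal and on its ring cancel, and the complex is neutral. As drawn, the step is a transfer of two hydrogens, one from iridium and one from nitrogen, to a carbonyl group. As the drawing has it, C1-H5 and O7-H6 form, and Ir5-H5 and N6-H6 break. The source of structures and energies is OrbMol v2, a neural network potential. The two molecules lie together as one complex at the start and at the end.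

The forecaster was given the drawing, the kind of step, the method and a note on the starting form, and no number. The forecaster took the metal for a saturated, electron-rich hydride, with the methylated ring and the alkoxide oxygen O3 both pushing density onto iridium and making H5 strongly hydridic. H6 on N6 was thought to hold O7 through a hydrogen bond, and hydride transfer to C1 was taken to lead, with the proton following in the same concerted, asynchronous event. The ketone seemed a weak acceptor, for it is conjugated with the fused benzene ring and the ring nitrogen donates into it as a vinylogous amide; losing that conjugation was judged to raise the barrier somewhat and move the saddle later. Against this the forecaster set an open carbonyl, a hydride needing little reorganisation, and a start that probably already contained the hydrogen bond, whose stabilisation would add to the barrier. On the product side, donation from nitrogen and oxygen was seen to support the unsaturated metal, and the new hydroxyl was thought able to hold on to the basic alkoxide or amide, offsetting the lost conjugation and the chelate strain, for a mildly uphill step overall. At the saddle point the forecaster pictured a C1-H5 contact still long and an Ir5-H5 bond stretched only moderately.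

OrbMol v2 imitates ωB97M-V/def2-TZVPD; a small network taught at this level on like steps corrected the electronic energies. The electronic energies hold no zero-point energy, while a hydrogen moves in this step. Gas-phase electronic energy is meant, counted from the first minimum. The path crosses a saddle point 21.1 kcal/mol above the start. The start is one located arrangement of the partners, in one conformer, which need not be the lowest. The second minimum sits 5.7 kcal/mol above the first, which leaves a barrier that comes to 15.4 kcal/mol for the way back. For the barrier the forecast stood at 12.0 kcal/mol, 9.1 kcal/mol too low. For end minus start the forecast came to 3.0 kcal/mol, 2.7 kcal/mol too low.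

At the transition state the hydride lies nearer to carbon than to the metal but still bridges both, and the proton is on the move. In the starting form Ir5-H5 is 1.60 Å, at the top of the barrier 1.91 Å. On Ir5-H5 at the saddle the forecaster offered 1.75 Å, which is 0.16 Å too short. At the top of the barrier C1-H5 is 1.21 Å, in the final form 1.10 Å. On C1-H5 at the saddle the forecaster named 1.50 Å, which is 0.29 Å too long. O7-C1 goes from 1.22 Å through 1.33 Å at the top of the barrier to 1.42 Å. At the top of the barrier the angle Ir5-H5-C1 comes to 156°, and the angle N6-H6-O7 measures 170° at the top of the barrier. Ir5-N6 moves from 2.16 Å in the starting form to 2.10 Å at the top of the barrier and to 1.96 Å in the final form, and in the starting form Ir5-O3 is 2.06 Å, at the top of the barrier 2.00 Å, in the final form 1.96 Å. N6-H6 moves from 1.02 Å in the starting form to 1.16 Å at the top of the barrier. O7-H6 is 0.98 Å in the final form. The saddle-point length of O7-H6 is left out, as the method fixes it less well.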